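`CC(C)C[C:5](/[CH:1]=[N:3]/C)=[C:4](C)[CH3:8]>>CC(C)C/[C:5](=[CH:1]/[NH:3]C)[C:4](C)=[CH2:8]`

`C/[N:3]=[CH:1]/[C:5](C1CCC1)=[C:4](C)[CH3:8]>>C[NH:3]/[CH:1]=[C:5](/C1CCC1)[C:4](C)=[CH2:8]`

Read from left to right, both reactions drawn here are of one class: each is a [1,5] sigmatropic shift of hydrogen from a methyl group, cis to the imine carbon and facing the lone pair of nitrogen, to the nitrogen of a 1-azadiene, giving a dienamine.

The two structures differ in one group, the group on C5: the isobutyl member carries an isobutyl group there, the cyclobutyl member a cyclobutyl group. The isobutyl group is a branched open chain of four carbons, bound through its methylene end. The cyclobutyl group is a saturated ring of four carbons, bound through a ring carbon. The rest of the reactant is common to both members: N3 bears a methyl group and is double-bonded to C1, C1 bears a hydrogen and is bonded to C5, C5 is double-bonded to C4, and C4 bears two methyl groups, one of which is C8. In both reactions one bond forms, H8-N3, and one breaks, H8-C8. In the same step C8-C4 and C5-C1 each rise to a double bond, while C4-C5 and C1-N3 each drop to a single bond. C5 itself neither gains nor loses a bond, and it stands two bonds from N3 and two bonds from C8. Each product is a dienamine in which N3 bears the former H8 and C4 keeps one methyl group.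

Both media use one set of geometries, optimised in the gas phase; both members' barriers are counted from the reactant at its lowest located minimum; gaps of 1.0 kcal/mol or less are left uncalled; the numbers compared are electronic energies at B3LYP-D3(BJ)/def2-SVP. The barriers in the gas phase are 27.6 kcal/mol for the isobutyl member and 23.8 kcal/mol for the cyclobutyl member: the two lie 3.8 kcal/mol apart, and the cyclobutyl member has the lower barrier. For the isobutyl member the barrier in a conductor-like polarizable continuum model of toluene is 28.0 kcal/mol, for the cyclobutyl member it is 23.9 kcal/mol; the gap is 4.1 kcal/mol, and the lower barrier is the cyclobutyl member's. With the change of medium the isobutyl member's barrier moves by +0.4 kcal/mol and the cyclobutyl member's by +0.1 kcal/mol; taken as the cyclobutyl member's barrier less the isobutyl member's, the gap is -3.8 kcal/mol in the gas phase and -4.1 kcal/mol in the conductor-like model of toluene, a move of 0.3 kcal/mol. For the 163 pairs counted in this class, which 135 reactions make up, a single barrier moves by a median of 0.2 kcal/mol, the gap of a pair by a median of 0.2 kcal/mol, signs left aside; eight of ten gaps stay within 0.6 kcal/mol; taken over the 91 pairs whose gap is called in the gas phase: the same order in the conductor-like model of toluene in 86, the other order in none, too close to call in 5; this pair is among those counted. If a further pair of this class is in question, the gap in the conductor-like model of toluene is usually found within 0.6 kcal/mol of the gap in the gas phase; a barrier's own median move, 0.2 kcal/mol, does not exceed a gap's 0.2 kcal/mol; the 0.6 kcal/mol comes from the spread of the gaps' moves and says nothing of the error of the continuum model. This pair's own move of the gap, 0.3 kcal/mol, lies within the 0.6 kcal/mol that covers eight cases of ten; the pair's order holds: the cyclobutyl member has the lower barrier in the gas phase and in the conductor-like model of toluene.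

How often such an estimate holds was counted on some computed cases of the class; for further cases it may hold less often.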